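Notes to self on the methacrolein plus formamidine fork. The reactants are `C=[C:6](C)[CH:9]=O` and `[H]/[N:7]=[CH:3]/N`. In the aldehyde partner, C6 is the substituted alkene carbon: it carries a methyl group, a terminal methylene group by a double bond, and the formyl carbon C9. In the other partner, C3 is double-bonded to N7, which bears one hydrogen, and C3 also carries an amino group.

Both channels share two changes: C6-C9 breaks and C9-N7 forms, which puts the formyl group on nitrogen. The fork lies in what fills the open positions at C6 and C3.

Channel 2 is `C=[C:6](C)[CH:9]=O.[H]/[N:7]=[CH:3]/N>>C=[C:6](C)[CH:3](N)[NH:7][CH:9]=O`. Here C6-C3 forms, and the reacting atoms C6, C9, N7 and C3 make a ring of four atoms at the transition state. The product is one molecule, with the methyl group and the terminal alkene as drawn in the reactant.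

Channel 1 is `C=[C:6]([CH:9]=O)[CH3:5].[H]/[N:7]=[CH:3]/N>>C=[C:6]=[CH2:5].N[CH2:3][NH:7][CH:9]=O`. Here the methyl group on C6 takes part: C5-H5 breaks, H5-C3 forms, and C5-C6 rises to a double bond. The ring at the transition state has six atoms, and the product side is two molecules, `C=C=C` and `NCNC=O`.

What one would expect from the structures alone: the forecaster reasoned that the six-atom ring should be comfortable, but that the cumulated double bonds of the hydrocarbon product should be high in energy. It reasoned that breaking a carbon-carbon bond, a carbon-hydrogen bond and the carbon-nitrogen pi bond in one motion should be steep. The forecaster thought a four-centre exchange would be electronically poor. The forecaster argued that the single product, with its alkene kept and a new carbon-carbon bond and an amide bond gained, should be much more stable, and that the transition state would benefit from this. The forecaster expected that channel 2 would have the lower barrier by a moderate margin.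

Convention for what comes next: energies are given in electronic energy at B3LYP-D3/TZVP in the gas phase, unless something else is named, and a barrier is counted from the separate reactants, each as the data set optimised it on its own. The energies are the RGD1 data set's own, at B3LYP-D3/TZVP; the set assigned each saddle point to its reaction with a trained classifier and reports no path followed from any of them at a DFT level; bond orders and charges are ours, at B3LYP-D3(BJ)/def2-SVP on the data set's geometries.

Which channel: the blind forecast that channel 2 would have the lower barrier holds: the barrier in electronic energy at B3LYP-D3/TZVP in the gas phase (above the separate reactants, each as the data set optimised it on its own) on channel 2, 54.9 kcal/mol, is lower than that on channel 1, 65.7 kcal/mol. As a plain statement, channel 2 has the lower barrier of the two channels told here. For the size of the gap, the barrier in electronic energy at B3LYP-D3/TZVP in the gas phase (above the separate reactants, each as the data set optimised it on its own) of channel 2 lies 10.8 kcal/mol below that of channel 1. The blind forecast of 8.0 kcal/mol for the gap by which channel 2 would lie below the other, both barriers taken in electronic energy at B3LYP-D3/TZVP in the gas phase (above the separate reactants, each as the data set optimised it on its own), came out 2.8 kcal/mol too small.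

Now the two product sides: the reaction energy in electronic energy at B3LYP-D3/TZVP in the gas phase (between the molecules of the two sides, each as the data set optimised it on its own) on channel 1, 13.6 kcal/mol, is higher than that on channel 2, -19.4 kcal/mol.

Next, what the saddle points look like. For the bond-order language, charges are IAO charges and bond orders are Wiberg bond orders in the IAO basis, at B3LYP-D3(BJ)/def2-SVP on the data set's geometries. On position, the transition state is central in both channels. In numbers, the three forming and breaking bonds have made 48% of their change in bond order on average at the transition state of channel 2, and the four forming and breaking bonds have made 55% of their change in bond order on average at the transition state of channel 1.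

Within the four-atom ring, C9-N7 is further along than C6-C3 at the transition state of channel 2, and at the transition state of channel 2, C6-C9 is less advanced than C9-N7.

Within the six-atom ring the hydrogen transfer can be set against the formyl transfer. C5-H5 and H5-C3 are about equally far along at the transition state of channel 1. Against the new bond to nitrogen, at the transition state of channel 1, H5-C3 is less advanced than C9-N7, and C9-N7 is further along than C5-H5 at the transition state of channel 1. Against the carbon-carbon bond that breaks, at the transition state of channel 1, C6-C9 is further along than H5-C3, and C6-C9 is further along than C5-H5 at the transition state of channel 1.

How evenly the bonds change in each ring: the synchronicity at the transition state of channel 2, 0.81, is larger than that at the transition state of channel 1, 0.68.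

Charges on the atoms common to both rings, side by side. Channel 2 shows -0.46 e on N7 at the transition state of channel 2 and 0.20 e on C3. Channel 1 shows -0.25 e on N7 at the transition state of channel 1 and 0.02 e on C3.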